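Notes to self on `C[C@H:1]([O:6][CH:3]=[CH2:9])[CH:7]=[CH2:8]>>C/[CH:1]=[CH:7]/[CH2:8][CH2:9][CH:3]=[O:6]`. On seeing the structures, the forecaster thought of a sigmatropic shift through a six-membered array made of C1, C7, C8, C9, C3 and O6. The drawn structures fix the bookkeeping. O6-C1 breaks and C9-C8 forms. C3-O6 rises to a double bond and C1-C7 rises to a double bond. C9-C3 drops to a single bond, and C7-C8 drops to a single bond. The starting ether is `C=CO[C@@H](C)C=C` and what comes out is the aldehyde `C/C=C/CCC=O`. The array takes the boat shape at the transition state.

Now the forecaster's line of thought. The forecaster reasoned that the methyl group on C1 would stabilize partial positive character on that carbon as the bond to oxygen stretches. It reasoned that the oxygen would polarize the array, so that the cleavage should be further along than the making of the new carbon-carbon bond. For the geometry, the forecaster expected the forming bond to be still long, and it expected the carbon-oxygen bond to be clearly stretched. The forecaster thought the boat would be less compact than the chair, so both distances should come out somewhat looser. For the energy, the forecaster argued from the chair barrier it assumed for unsubstituted ethers of this kind. It reasoned that the methyl group would take something off that value, and that a boat penalty from eclipsing and a transannular contact would put it back on and then some. On the position of the saddle point, the forecaster judged that both bond events would be in progress and that the reorganization should stand roughly midway.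

Next, the calculation, geometry before energy. The reactant end has O6-C1 measuring 1.43 Å at the reactant end of the path. The saddle point shows lengths of 2.45 Å for C9-C8 and 2.01 Å for O6-C1 at the transition state. For the new bond the endpoint is C9-C8 measuring 1.53 Å at the product end of the path.

To see how far each bond has gone I need bond orders; the bond orders are of Wiberg's kind, in the IAO basis and the charges are IAO charges, at B3LYP-D3(BJ)/def2-SVP. The calculation gives a bond order of 0.35 for O6-C1 at the transition state and a bond order of 0.28 for C9-C8. Put as progress, O6-C1 has covered 62% of the way to its product bond order, and C9-C8 has covered 28% of the way to its product bond order. On the sequence, along the path C9-C8 lags behind O6-C1. As for the overall shape, the path runs in one stage. The four bonds of the pi framework sit between single and double: the calculation gives a bond order of 1.42 for C3-O6 at the transition state and a bond order of 1.38 for C1-C7, then a bond order of 1.52 for C9-C3 and a bond order of 1.56 for C7-C8. The charges speak to the polarization question. On the oxygen the calculation gives -0.33 e on O6 at the reactant end of the path and then -0.44 e on O6 at the transition state. On the methyl-bearing carbon it gives 0.10 e on C1 at the reactant end of the path and then 0.04 e on C1 at the transition state. For the position of the saddle point, on average the two forming and breaking bonds stand at 45% of their change in bond order.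

Now the energies; energies are given in free energy (harmonic, 1 atm) at ωB97M-V/def2-TZVP//B3LYP-D3(BJ)/def2-SVP in the gas phase, unless something else is named, and a barrier is counted from the minimum at the reactant end of the path. The calculation gives a barrier of 34.9 kcal/mol in free energy (harmonic, 1 atm) above the minimum at the reactant end of the path at ωB97M-V/def2-TZVP//B3LYP-D3(BJ)/def2-SVP in the gas phase. For the whole step it gives a reaction energy of -17.3 kcal/mol in free energy (harmonic, 1 atm) between the minima at the two ends of the path at ωB97M-V/def2-TZVP//B3LYP-D3(BJ)/def2-SVP in the gas phase.

Verdicts, item by item. On the forming bond: the blind forecast of 2.30 Å for C9-C8 at the transition state came out 0.15 Å too short, which counts as a hit. On the breaking bond: the forecast of 2.00 Å for O6-C1 came out 0.01 Å too short, which counts as a hit. On where the saddle point lies: the blind forecast that the transition state would be central holds: this is a central transition state. On the height of the climb: the blind forecast of 33.5 kcal/mol for the barrier in free energy (harmonic, 1 atm) above the minimum at the reactant end of the path at ωB97M-V/def2-TZVP//B3LYP-D3(BJ)/def2-SVP in the gas phase came out 1.4 kcal/mol too low, which counts as a hit.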